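The frontier orbitals of the two molecules in `CC(C)/[CH:9]=[N+:7]1/CCC(=O)[N-:3]1.C[N:5]=[CH2:2]>>CC(C)[C@@H:9]1[N:7]2CCC(=O)[N:3]2[CH2:2][N:5]1C` open the analysis: partner A is `CC(C)/[CH:9]=[N+:7]1/CCC(=O)[N-:3]1`, which bears N3, N7 and C9, and partner B is `[CH2:2]=[N:5]C`, which bears C2 and N5. Partner A has the HOMO of partner A at -6.0 eV at B3LYP-D3(BJ)/def2-SVP and the LUMO of partner A at -1.4 eV at B3LYP-D3(BJ)/def2-SVP. Partner B has the HOMO of partner B at -6.9 eV at B3LYP-D3(BJ)/def2-SVP and the LUMO of partner B at -0.3 eV at B3LYP-D3(BJ)/def2-SVP. The two crossed pairings give a gap of 5.7 eV from the HOMO of partner A to the LUMO of partner B at B3LYP-D3(BJ)/def2-SVP and a gap of 5.5 eV from the HOMO of partner B to the LUMO of partner A at B3LYP-D3(BJ)/def2-SVP.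

The step drawn here, read from left to right, is a 1,3-dipolar cycloaddition of an azomethine imine to an imine.

In partner A, N7 bears the formal positive charge and N3 the formal negative charge, both within a five-membered ring. An isopropyl group sits on C9, and a carbonyl carbon is bonded to N3. In partner B, a methyl group sits on N5, and C2 is a methylene end. As drawn, C9-N5 and N3-C2 form, while C9-N7 and N5-C2 each drop to a single bond. How long are the two new bonds at the saddle point? The optimised structure has C9-N5 at 1.94 Å and N3-C2 at 2.26 Å at the transition state.

By bond order is meant the Wiberg bond order in the IAO basis, by charge the IAO charge, at B3LYP-D3(BJ)/def2-SVP. How far has each new bond come? Here C9-N5 stands at 45% of its change in bond order at the transition state, and N3-C2 stands at 29% of its change in bond order. As for the sequence, along the path C9-N5 changes before N3-C2. The path has a single stage, and this is an early transition state. Which partner gives electrons on the way there? In the calculation, partner B has given up 0.03 e of charge at the transition state, and partner A has taken up 0.03 e of charge at the transition state.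

For the energies that now enter, the setting, unless another is named: electronic energy with zero-point energy, ωB97M-V/def2-TZVP//B3LYP-D3(BJ)/def2-SVP, the gas phase, with a barrier measured from the separated molecules. What does it cost to bend each partner into shape? Here the electronic distortion energy of partner A at B3LYP-D3(BJ)/def2-SVP in the gas phase, 18.2 kcal/mol, is larger than that of partner B, 4.2 kcal/mol. Opposite these costs stands an electronic interaction energy of -18.4 kcal/mol between the two distorted partners at the transition state at B3LYP-D3(BJ)/def2-SVP in the gas phase. How high is the step, and where does it end? The calculation gives a 10.2 kcal/mol barrier above the separated molecules, in electronic energy with zero-point energy at ωB97M-V/def2-TZVP//B3LYP-D3(BJ)/def2-SVP in the gas phase. The path closes with a reaction energy of -29.2 kcal/mol between the separate, relaxed molecules of the two sides, in electronic energy with zero-point energy at ωB97M-V/def2-TZVP//B3LYP-D3(BJ)/def2-SVP in the gas phase.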